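`CC[c:3]1o[cH:7][cH:4][cH:5]1.FC(F)[CH:2]=[O:6]`

In the five-membered furan ring an ethyl group sits on C3, right next to the ring oxygen. In the aldehyde a difluoromethyl group sits on C2, the carbon of the C2-O6 double bond. Here is the step: `CC[c:3]1o[cH:7][cH:4][cH:5]1.FC(F)[CH:2]=[O:6]>>CC[C@@:3]12O[C@@H:7]([CH:4]=[CH:5]1)[C@H:2](C(F)F)[O:6]2`. As drawn, from left to right, this step is a hetero-Diels-Alder reaction of a diene with a heterodienophile. What has to change? C7-C2 and C3-O6 form, C2-O6 drops to a single bond, and C4-C5 rises to a double bond.

What would you forecast from this alone? The forecaster thought the ethyl group would make the furan more nucleophilic. It reasoned that the difluoromethyl group would lower the carbonyl's empty orbital. The forecaster judged that pairing the substituted C3 with O6 would be a less than ideal match, which is probably mistaken, since this pairing joins the furan's more nucleophilic end, C7, to the electrophilic carbonyl carbon. The forecaster argued that the disrupted furan ring and the strong carbonyl double bond would largely offset the two new single bonds. It expected a product below the separated molecules in electronic energy.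

How high is the climb? Unless something else is named, barriers are counted from the separated molecules and given in electronic energy, in the gas phase, at ωB97M-V/def2-TZVP//B3LYP-D3(BJ)/def2-SVP. The calculation gives a barrier of 14.3 kcal/mol above the separated molecules, in electronic energy at ωB97M-V/def2-TZVP//B3LYP-D3(BJ)/def2-SVP in the gas phase. As for the climb, the blind forecast of 28.0 kcal/mol for the barrier in electronic energy above the separated molecules at ωB97M-V/def2-TZVP//B3LYP-D3(BJ)/def2-SVP in the gas phase came out 13.7 kcal/mol too high.

Now go one kind of energy at a time. Zero-point energy brings you to a barrier of 16.0 kcal/mol above the separated molecules, in electronic energy with zero-point energy at ωB97M-V/def2-TZVP//B3LYP-D3(BJ)/def2-SVP in the gas phase. Enthalpy then stands at a barrier of 15.1 kcal/mol above the separated molecules, in enthalpy at ωB97M-V/def2-TZVP//B3LYP-D3(BJ)/def2-SVP in the gas phase.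

What are low modes after Grimme? Each vibration gets an entropy between that of a harmonic oscillator and that of a free rotor, closer to the rotor the softer the vibration, while zero-point energy and enthalpy stay harmonic. That treatment arrives at a barrier of 29.9 kcal/mol above the separated molecules, in free energy (low modes after Grimme, 1 atm) at ωB97M-V/def2-TZVP//B3LYP-D3(BJ)/def2-SVP in the gas phase. The change of standard state comes next, and the low-mode route reaches a barrier of 28.0 kcal/mol above the separated molecules, in free energy (low modes after Grimme, 1 M) at ωB97M-V/def2-TZVP//B3LYP-D3(BJ)/def2-SVP in the gas phase.

What if you keep the geometries and change the level? One set of structures, the saddle point and the minima on both sides as optimised at B3LYP-D3(BJ)/def2-SVP, gives a barrier in electronic energy above the separated molecules in the gas phase of 12.1 kcal/mol at B3LYP-D3(BJ)/def2-SVP, 10.8 kcal/mol at B3LYP-D3(BJ)/6-31G(d), 15.4 kcal/mol at M06-2X/def2-TZVP, 8.5 kcal/mol at PBE0-D3(BJ)/def2-SVP and 14.3 kcal/mol at ωB97M-V/def2-TZVP.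

And the medium? Start with toluene: going from the gas phase to a conductor-like polarizable continuum model of toluene at B3LYP-D3(BJ)/def2-SVP, in electronic energy, moves the barrier, counted from the separated molecules, by 0.6 kcal/mol: the two values count as about the same. Then acetonitrile: going from the gas phase to a conductor-like polarizable continuum model of acetonitrile at B3LYP-D3(BJ)/def2-SVP, in electronic energy, lowers the barrier, counted from the separated molecules, by 1.2 kcal/mol.

Where does the step lead? The path shows a reaction energy of -3.0 kcal/mol between the minima at the two ends of the path, in electronic energy at ωB97M-V/def2-TZVP//B3LYP-D3(BJ)/def2-SVP in the gas phase. The blind forecast of -4.0 kcal/mol for the reaction energy in electronic energy between the separate, relaxed molecules of the two sides at ωB97M-V/def2-TZVP//B3LYP-D3(BJ)/def2-SVP in the gas phase came out 4.3 kcal/mol too high.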